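Which bonds have to be made and broken in `O=[c:4]1[o:1][n:6][c:2](-[c:9]2ccccc2Cc2ccccc2)[o:3]1>>O=[C:4]=[O:1].c1ccc(Cc2cccc[c:9]2[N:6]=[C:2]=[O:3])cc1`? C9-N6 forms; C9-C2, N6-O1 and C4-O3 break. The drawing of the reactant holds a five-membered ring of O1, N6, C2, O3 and C4, with the aryl carbon C9 on C2 and a doubly bonded oxygen on C4. On the right side, C4 and O1 have left as carbon dioxide, C9 is bonded to N6, and N6 is bonded to C2, which carries O3. C2-O3 rises to a double bond and O1-C4 rises to a double bond. As drawn, from left to right, this step is a loss of carbon dioxide from a dioxazolone to an isocyanate (the Lossen type).

A sceptic asks of any barrier for this step: at which level? The saddle point and the minima on both sides were optimised at B3LYP-D3(BJ)/def2-SVP, and every other level below is a single point on those geometries. What follows is electronic energy at B3LYP-D3(BJ)/def2-SVP in the gas phase wherever nothing else is named, with each barrier counted from the reactant at its lowest located minimum. How far does the barrier differ from level to level, and in which direction? What does each change of level do to it?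

Start with the first of the single-point levels. In electronic energy in the gas phase, the change from B3LYP-D3(BJ)/def2-SVP to M06-2X/6-31G(d)//B3LYP-D3(BJ)/def2-SVP raises the barrier, counted from the reactant at its lowest located minimum, by 11.2 kcal/mol. The next level differs from that one in its basis set alone. In electronic energy in the gas phase, the change from B3LYP-D3(BJ)/def2-SVP to M06-2X/def2-TZVP//B3LYP-D3(BJ)/def2-SVP raises the barrier, counted from the reactant at its lowest located minimum, by 8.6 kcal/mol. The last keeps that basis set and takes another functional. In electronic energy in the gas phase, the change from B3LYP-D3(BJ)/def2-SVP to PBE0-D3(BJ)/def2-TZVP//B3LYP-D3(BJ)/def2-SVP raises the barrier, counted from the reactant at its lowest located minimum, by 5.8 kcal/mol.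

Those are differences; what are the barriers themselves, in the same order of levels? The reference for the shifts is a barrier in electronic energy above the reactant at its lowest located minimum at B3LYP-D3(BJ)/def2-SVP in the gas phase that comes to 38.3 kcal/mol. The first single point brings a barrier in electronic energy above the reactant at its lowest located minimum at M06-2X/6-31G(d)//B3LYP-D3(BJ)/def2-SVP in the gas phase that comes to 49.5 kcal/mol. Then comes a barrier in electronic energy above the reactant at its lowest located minimum at M06-2X/def2-TZVP//B3LYP-D3(BJ)/def2-SVP in the gas phase that comes to 46.8 kcal/mol. The third single point brings a barrier in electronic energy above the reactant at its lowest located minimum at PBE0-D3(BJ)/def2-TZVP//B3LYP-D3(BJ)/def2-SVP in the gas phase that comes to 44.1 kcal/mol.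

What remains open is the far end of the path: what separates the two sides of the reaction in energy at each of these levels? The geometry's own level has a reaction energy in electronic energy between the separate, relaxed molecules of the two sides at B3LYP-D3(BJ)/def2-SVP in the gas phase that comes to -42.9 kcal/mol. Next comes a reaction energy in electronic energy between the separate, relaxed molecules of the two sides at M06-2X/6-31G(d)//B3LYP-D3(BJ)/def2-SVP in the gas phase that comes to -33.8 kcal/mol. Then there is a reaction energy in electronic energy between the separate, relaxed molecules of the two sides at M06-2X/def2-TZVP//B3LYP-D3(BJ)/def2-SVP in the gas phase that comes to -41.5 kcal/mol. The last of the four is a reaction energy in electronic energy between the separate, relaxed molecules of the two sides at PBE0-D3(BJ)/def2-TZVP//B3LYP-D3(BJ)/def2-SVP in the gas phase that comes to -38.6 kcal/mol.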